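`O=[S@@:8](c1ccccc1)[O:5][CH2:2][C:7](c1ccco1)=[CH2:6]`

The ring in which the bonds change holds five atoms, S8, O5, C2, C7 and C6, in the step `O=[S@@:8](c1ccccc1)[O:5][CH2:2][C:7](c1ccco1)=[CH2:6]>>O=[S:8](c1ccccc1)([CH2:6][C:7](c1ccco1)=[CH2:2])=[O:5]`. As drawn, from left to right, this step is a [2,3] rearrangement of an allyl sulfinate to an allyl sulfone.

In the reactant, S8 carries the phenyl ring and a doubly bonded oxygen and is tied through O5 to the methylene carbon C2. C2 is bonded to C7, which bears the furan ring and the double bond to the methylene end C6. One bond forms, C6-S8, and one breaks, C2-O5. Around the ring, C6-C7 drops to a single bond, C7-C2 rises to a double bond, and O5-S8 rises to a double bond. Where these changes are put into numbers below, the charges are IAO charges and the bond orders are of Wiberg's kind, in the IAO basis, at B3LYP-D3(BJ)/def2-SVP.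

Several matters stay open. Do the making of the bond to sulfur and the breaking of the bond to oxygen belong to one event? At the transition state, which of the two has come further, and where between reactant and product does that point lie? How high is the climb, and where does the step end?

The path has a single stage, and its saddle point has a single imaginary frequency of 347i cm-1. The optimised structure there has C6-S8 at 2.49 Å and C2-O5 at 2.02 Å at the transition state. The two ends of the path offer C2-O5 at 1.43 Å at the reactant end of the path and C6-S8 at 1.84 Å at the product end of the path.

Which of the two bonds carries the motion across the saddle point? C2-O5 makes up 84% of the stretching of the two forming and breaking bonds in the imaginary mode, and C6-S8 makes up 16% of the stretching of the two forming and breaking bonds in the imaginary mode. In terms of bonding, the saddle point has a C6-S8 bond order of 0.24 at the transition state and a C2-O5 bond order of 0.39. C6-S8 has covered 33% of the way to its product bond order, and C2-O5 has covered 59% of the way to its product bond order. Along the path C6-S8 lags behind C2-O5, with a synchronicity of 0.71 at the transition state. On average the two forming and breaking bonds stand at 46% of their change in bond order at the transition state, and this is a central transition state.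

Does O5 take up charge as it parts from C2? The calculation places -0.57 e on O5 at the reactant end of the path, and then -0.74 e on O5 at the transition state. Its partner in the ring has 1.23 e on S8 at the reactant end of the path, and then 1.46 e on S8 at the transition state.

That leaves the energies. For these, unless something else is named, barriers are counted from the reactant at its lowest located minimum and given in electronic energy, in the gas phase, at PBE0-D3(BJ)/def2-TZVP//B3LYP-D3(BJ)/def2-SVP. The computed climb to the saddle point comes out as a barrier of 33.3 kcal/mol in electronic energy above the reactant at its lowest located minimum at PBE0-D3(BJ)/def2-TZVP//B3LYP-D3(BJ)/def2-SVP in the gas phase. The step closes with a -14.6 kcal/mol reaction energy in electronic energy between the reactant and the product, each at its lowest located minimum at PBE0-D3(BJ)/def2-TZVP//B3LYP-D3(BJ)/def2-SVP in the gas phase.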